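Let us start with what you can read off the drawing. The reactant is `CO/[CH:8]=[CH:4]/[O:2][CH2:7]/[CH:9]=[CH:6]\C`, one open chain. O2 sits in its middle. On one side O2 is bonded to C4, and C4 is double-bonded to C8, which carries a methoxy group. On the other side O2 is bonded to the methylene carbon C7. Then comes C9, which is double-bonded to C6, and C6 carries a methyl group.

Now look at the product, `CO[C@H:8]([C@H:6](C)[CH:9]=[CH2:7])[CH:4]=[O:2]`. What has happened to the skeleton? A new bond C8-C6 forms, and the bond O2-C7 breaks. The bond C4-O2 rises to a double bond, so C4 ends as the carbon of an aldehyde group. The bond C7-C9 rises to a double bond as well, which leaves C7 as a terminal methylene end. The bond C8-C4 drops to a single bond, and C9-C6 drops to a single bond too. C8 and C6 both become stereocentres, the one with its methoxy group and the other with its methyl group. In the calculation the reacting atoms form a ring of six at the transition state, and its shape is a chair.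

That leaves you with questions the drawing alone does not settle. Where on the path does the transition state lie? How high is the barrier? And do C8-C6 and O2-C7 change side by side, or one and then the other?

Two conventions, and then we walk. For the energies, the level is B3LYP-D3(BJ)/def2-SVP in the gas phase and the energies are given in electronic energy, unless something else is named; a barrier is counted from the minimum at the reactant end of the path. For the bonds, by bond order is meant the Wiberg bond order in the IAO basis.

Begin at the reactant end and keep your eye on two things, the gap between C8 and C6 and the link from O2 to C7. In the computed path, 1% into the stretch of the path in which the bonds change, the electronic energy at B3LYP-D3(BJ)/def2-SVP in the gas phase stands at 8.0 kcal/mol above the minimum at the reactant end of the path; C8-C6 is 2.73 Å long (bond order 0.03), O2-C7 is 1.49 Å long (0.87).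

Where is the top? On this path the transition state lies at 39% of the stretch of the path in which the bonds change. How high is it? The optimised structures give a barrier in electronic energy above the minimum at the reactant end of the path at B3LYP-D3(BJ)/def2-SVP in the gas phase that comes to 20.5 kcal/mol. Beside it, a single-point energy on the same geometries yields a barrier in electronic energy above the minimum at the reactant end of the path at ωB97M-V/def2-TZVP//B3LYP-D3(BJ)/def2-SVP in the gas phase that comes to 27.5 kcal/mol.

Now go past the top, toward the product end, and look at the same two atom pairs again. Compare the lengths and bond orders yourself with those you noted at the start. The calculation finds that 76% into the stretch of the path in which the bonds change, the electronic energy at B3LYP-D3(BJ)/def2-SVP in the gas phase stands at 8.8 kcal/mol above the minimum at the reactant end of the path; C8-C6 is 1.99 Å long (bond order 0.66), O2-C7 is 2.36 Å long (0.08).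

So which of the two bonds moves ahead of the other? Taking the sequence over the whole stretch, along the path C8-C6 lags behind O2-C7.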